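`O=c1o[cH:9][c:1](-c2ccccc2)[cH:6][cH:5]1.CO[C:4]#[CH:8]`

On the ring of `O=c1[cH:5][cH:6][c:1](-c2ccccc2)[cH:9]o1`, C5 stands beside the lactone carbonyl carbon and C9 beside the ring oxygen. C1 carries the phenyl group and is bonded to C9 on one side and to C6 on the other, and C6 links C1 to C5. Each alkyne partner has a hydrogen on C8 and the varied group on C4. All four members share one reaction, drawn for the methoxy member: `O=c1o[cH:9][c:1](-c2ccccc2)[cH:6][cH:5]1.CO[C:4]#[CH:8]>>CO[C:4]1=[CH:8][C@@H:5]2C(=O)O[C@H:9]1[C:1](c1ccccc1)=[CH:6]2`. Two bonds form, C5-C8 and C9-C4, and they close a new ring across the pyranone while the lactone stays as a bridge. In the product C6-C1 is a double bond, C5-C6 and C1-C9 are single bonds, and C8-C4 has gone from a triple to a double bond. The partners are `[CH:8]#[C:4]OC`, `[CH:8]#[C:4]Br`, `[CH:8]#[C:4]C(F)(F)F` and `[CH:8]#[C:4]C`. The varied group therefore ends up on the carbon bonded to C9, the atom that bears the ring oxygen and adjoins the phenyl-bearing C1. The methoxy member joins C4 to an oxygen, the bromo member joins it to a bromine atom, and the trifluoromethyl and methyl members join it to a carbon.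

From the structures one would expect the pyranone ring to act as the diene. The forecaster reasoned that the lactone carbonyl would pull electron density out of the ring and that the phenyl group on C1 would soften that effect. It reasoned that this ring could pair with an electron-rich alkyne or with an electron-poor one. The ranking should then depend on how strongly each group polarizes the triple bond. The forecaster expected that the methoxy group would be the strongest donor of the set and would give the lowest barrier. The forecaster judged that the trifluoromethyl group would come next because its pull on the triple bond should suit the filled orbital raised by the phenyl group. The forecaster thought that the bromine atom would activate the alkyne moderately and would come third. The forecaster expected that the methyl group would polarize the triple bond weakly and would give the highest barrier.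

Throughout, barriers are counted from the separated molecules; unless something else is named they are given in electronic energy, in the gas phase, at ωB97M-V/def2-TZVP//B3LYP-D3(BJ)/def2-SVP. The blind forecast that the barriers would rise in the order the methoxy member, the trifluoromethyl member, the bromo member and the methyl member does not hold: in rising order of the barrier in electronic energy above the separated molecules at ωB97M-V/def2-TZVP//B3LYP-D3(BJ)/def2-SVP in the gas phase: the trifluoromethyl member, 17.2 kcal/mol; the methoxy member, 20.2 kcal/mol, and the bromo member, 21.0 kcal/mol, about the same; the methyl member, 22.6 kcal/mol. The series spans a range of 5.4 kcal/mol between the lowest and the highest value of the barrier in electronic energy above the separated molecules at ωB97M-V/def2-TZVP//B3LYP-D3(BJ)/def2-SVP in the gas phase in the series.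

Now the reaction energies. In the calculation, in rising order of the reaction energy in electronic energy between the separate, relaxed molecules of the two sides at ωB97M-V/def2-TZVP//B3LYP-D3(BJ)/def2-SVP in the gas phase: the methoxy member, -51.4 kcal/mol; the trifluoromethyl member, -48.2 kcal/mol; the bromo member, -46.9 kcal/mol; the methyl member, -40.2 kcal/mol. Does the reaction energy go along with the barrier here?

Among the four members, in four of the five pairs that differ in both, the lower barrier in electronic energy above the separated molecules at ωB97M-V/def2-TZVP//B3LYP-D3(BJ)/def2-SVP in the gas phase goes with the lower reaction energy between the separate, relaxed molecules of the two sides, in the other one with the higher.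

The next question concerns the transition states and the two bonds that close there. For these structures, charges are IAO charges and bond orders are Wiberg bond orders in the IAO basis, at B3LYP-D3(BJ)/def2-SVP. Across the series, the transition state is early in all four members. One measure of the geometry is the distance across each closing bond: in rising order of the length of C5-C8 at the transition state: the methyl member, 2.26 Å; the trifluoromethyl member, 2.31 Å; the bromo member, 2.35 Å; the methoxy member, 2.41 Å; in rising order of the length of C9-C4 at the transition state: the methoxy member, 2.12 Å; the bromo member, 2.18 Å, and the methyl member, 2.19 Å, and the trifluoromethyl member, 2.19 Å, about the same. For two of the members, C9-C4 and C5-C8 are about equally far along at the transition state of the trifluoromethyl member, and C9-C4 and C5-C8 are about equally far along at the transition state of the methyl member. Does the C5-C8 distance at the transition state go along with the barrier?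

Among the four members, in three of the five pairs that differ in both, the lower barrier in electronic energy above the separated molecules at ωB97M-V/def2-TZVP//B3LYP-D3(BJ)/def2-SVP in the gas phase goes with the longer C5-C8 distance at the transition state, in the other two with the shorter: the two do not go one way together.

The charges on the two alkyne carbons come next. At the carbon that bears the hydrogen, in rising order of the charge on C8 at the transition state: the methoxy member, -0.30 e; the methyl member, -0.21 e, and the bromo member, -0.20 e, about the same; the trifluoromethyl member, -0.15 e. At the carbon that bears the varied group, in rising order of the charge on C4 at the transition state: the bromo member, -0.17 e; the trifluoromethyl member, -0.11 e; the methyl member, -0.02 e; the methoxy member, 0.13 e. Does the charge on C4 go along with the barrier?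

Among the four members, in three of the five pairs that differ in both, the lower barrier in electronic energy above the separated molecules at ωB97M-V/def2-TZVP//B3LYP-D3(BJ)/def2-SVP in the gas phase goes with the more negative charge on C4 at the transition state, in the other two with the more positive: the two do not go one way together.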